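Picture somebody handed only the two drawings, `C[C-:6]=[N+:8]=[NH:7]` and `O=[CH:5]O`, and asked what happens between them. The forecaster pictured the terminal nitrogen as something like a masked nitrene that would slip into the formyl carbon-hydrogen bond. The forecaster reasoned that the tightening of the nitrile behind that nitrogen would supply the driving force.

Before we go on with that reasoning, read the drawings yourself. In the reactants H5 sits on C5, the formyl carbon of the acid, and N7 is the end nitrogen of a three-atom chain that runs through N8 to C6, which carries a methyl group. In the products, `C[C:6]#[N:8]` and `O=[C:5](O)[NH2:7]`, N7 is bonded to C5 and to the former H5, and it has no bond to N8. What has to change, then? N7-H5 forms, C5-N7 forms, N8-N7 breaks and C5-H5 breaks. That makes four bonds, and two molecules stand on each side.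

Now back to the forecaster. It reasoned that the formyl hydrogen should be weakly bound, since the neighbouring oxygens would steady the positive charge growing on C5. The forecaster concluded that the hydrogen shift should run ahead of the cleavage between the two nitrogens. The new bond from nitrogen to hydrogen was therefore expected to be close to its final length at the saddle point, while the nitrogen-nitrogen bond was expected to be stretched and weakened but not severed. How would the transition state look overall? The forecaster argued that a strongly energy-releasing step should not have a late one, and that organising four bonds between two neutral molecules should keep it from being early. Its guess for the position was central. On the height, the forecaster thought that the driving force of nitrile formation would offset the cost of giving up the formyl carbon-hydrogen bond, so that the barrier should be passable.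

So much for expectation. What does the saddle point look like? The calculation gives lengths of 1.39 Å for N7-H5 and 2.11 Å for C5-N7 and 1.88 Å for N8-N7 and 1.20 Å for C5-H5 at the transition state. To speak of how much bonding is in those distances you need a convention: bond orders are Wiberg bond orders in the IAO basis and charges are IAO charges, at B3LYP-D3(BJ)/def2-SVP on the data set's geometries. With that in hand, the calculation puts a bond order of 0.44 for N8-N7 at the transition state beside a bond order of 0.59 for C5-H5. For the two forming bonds, the bond order of N7-H5 at the transition state, 0.31, and that of C5-N7, 0.33, are about the same. The bond from C6 to N8 is drawn double in the reactant and triple in the product, and the calculation finds a bond order of 2.77 for C6-N8 at the transition state.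

How far has each of the four come? On the breaking pair: N8-N7 has made 71% of its change in bond order, and C5-H5 has made 34% of its change in bond order. On the forming pair: N7-H5 has made 35% of its change in bond order, and C5-N7 has made 28% of its change in bond order. Set the nitrogen-nitrogen bond against the hydrogen transfer and you read that at the transition state, N7-H5 is less advanced than N8-N7. The forecaster's guess that the hydrogen shift would run ahead of the nitrogen-nitrogen cleavage does not hold. As an average over the set, the four forming and breaking bonds have made 42% of their change in bond order on average at the transition state, and the calculation adds a synchronicity of 0.77 at the transition state. Where does the charge sit? You find -0.52 e on N7 at the transition state and 0.43 e on C5.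

Now you need energies, and a word on how they are counted: unless something else is named, an energy here is an electronic energy at B3LYP-D3/TZVP in the gas phase, and a barrier is counted from the separate reactants, each as the data set optimised it on its own. The RGD1 data set gives the energies, at B3LYP-D3/TZVP; ours, on the set's geometries, are the bond orders and charges, at B3LYP-D3(BJ)/def2-SVP; the set assigned the saddle point to this reaction with a trained classifier, and it reports no path followed from it at a DFT level. The calculation gives a 42.5 kcal/mol barrier in electronic energy at B3LYP-D3/TZVP in the gas phase (above the separate reactants, each as the data set optimised it on its own). For the two sides set against each other it gives a -69.0 kcal/mol reaction energy in electronic energy at B3LYP-D3/TZVP in the gas phase (between the molecules of the two sides, each as the data set optimised it on its own). For the way back you get a reverse barrier in electronic energy at B3LYP-D3/TZVP in the gas phase (above the separate products, each as the data set optimised it on its own) that comes to 111.5 kcal/mol.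

That leaves the verdicts, item by item. On the position of the saddle point: the blind forecast that the transition state would be central holds: the saddle point is central. On the new bond to hydrogen: the blind forecast of 1.30 Å for N7-H5 at the transition state came out 0.09 Å too short, which counts as a hit. On the bond between the two nitrogens: the forecast of 1.50 Å for N8-N7 came out 0.38 Å too short. And on the height: the blind forecast of 27.0 kcal/mol for the barrier in electronic energy at B3LYP-D3/TZVP in the gas phase (above the separate reactants, each as the data set optimised it on its own) came out 15.5 kcal/mol too low.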